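Look at the two molecules before you think about any energy. In `CC(=O)[CH:7]=[N+:8]=[N-:4]` the carbon C7 carries one hydrogen and an acetyl group, and it is joined to N8, which is joined to the terminal N4. In `COC(=O)[C:3]#[C:2]C(F)(F)F` the triple bond runs between C2 and C3. C2 bears the trifluoromethyl group and C3 bears the methyl ester group. What must happen to reach `COC(=O)[C:3]1=[C:2](C(F)(F)F)[C@H:7](C(C)=O)[N:8]=[N:4]1`? C7-C2 forms and N4-C3 forms, and the reacting atoms make a ring of five atoms at the transition state. The hydrogen stays on C7.

How high would you put the climb from the drawings alone? The forecaster reasoned that the acetyl group takes electron density from the diazo carbon and should make the climb somewhat harder. It reasoned that the two acceptor groups on the alkyne should make it easier again. The forecaster concluded that the barrier should lie in the middle of the usual range for such additions. For the reaction energy, the forecaster argued that trading two pi bonds for two sigma bonds should release much energy. It thought that the crowded ring double bond would hold that release back.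

Now you need a convention: energies are given in electronic energy at ωB97M-V/def2-TZVP//B3LYP-D3(BJ)/def2-SVP in the gas phase, unless something else is named, and a barrier is counted from the separated molecules. For this saddle point the calculation finds a barrier of 10.5 kcal/mol in electronic energy above the separated molecules at ωB97M-V/def2-TZVP//B3LYP-D3(BJ)/def2-SVP in the gas phase. On the height of the climb, the blind forecast of 14.0 kcal/mol for the barrier in electronic energy above the separated molecules at ωB97M-V/def2-TZVP//B3LYP-D3(BJ)/def2-SVP in the gas phase was 3.5 kcal/mol too high. The product side comes out with a -52.3 kcal/mol reaction energy in electronic energy between the separate, relaxed molecules of the two sides at ωB97M-V/def2-TZVP//B3LYP-D3(BJ)/def2-SVP in the gas phase. The blind forecast of -40.0 kcal/mol for the reaction energy in electronic energy between the separate, relaxed molecules of the two sides at ωB97M-V/def2-TZVP//B3LYP-D3(BJ)/def2-SVP in the gas phase was 12.3 kcal/mol too high.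

Is that the only barrier you can quote for this saddle point? Go through the kinds of energy. Zero-point energy is the vibrational energy that a molecule keeps even in its lowest vibrational state. Adding it, you get a barrier of 11.2 kcal/mol in electronic energy with zero-point energy above the separated molecules at ωB97M-V/def2-TZVP//B3LYP-D3(BJ)/def2-SVP in the gas phase. The next kind brings a barrier of 10.9 kcal/mol in enthalpy above the separated molecules at ωB97M-V/def2-TZVP//B3LYP-D3(BJ)/def2-SVP in the gas phase. Then comes a barrier of 24.7 kcal/mol in free energy (harmonic, 1 atm) above the separated molecules at ωB97M-V/def2-TZVP//B3LYP-D3(BJ)/def2-SVP in the gas phase. As a shift, going from electronic energy to free energy (harmonic, 1 atm) at B3LYP-D3(BJ)/def2-SVP in the gas phase raises the barrier, counted from the separated molecules, by 14.2 kcal/mol. Treat the low modes differently and you have a barrier of 25.4 kcal/mol in free energy (low modes after Grimme, 1 atm) above the separated molecules at ωB97M-V/def2-TZVP//B3LYP-D3(BJ)/def2-SVP in the gas phase. Change the standard state as well and the result is a barrier of 23.5 kcal/mol in free energy (low modes after Grimme, 1 M) above the separated molecules at ωB97M-V/def2-TZVP//B3LYP-D3(BJ)/def2-SVP in the gas phase.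

What do other levels say on the same geometries? Side by side, on the geometries optimised at B3LYP-D3(BJ)/def2-SVP, the saddle point's and those of the minima on both sides, the barrier in electronic energy above the separated molecules in the gas phase comes to 6.8 kcal/mol at B3LYP-D3(BJ)/def2-SVP, 5.7 kcal/mol at B3LYP-D3(BJ)/6-31G(d), 10.7 kcal/mol at B3LYP-D3(BJ)/def2-TZVP, 5.9 kcal/mol at PBE0-D3(BJ)/def2-SVP and 10.5 kcal/mol at ωB97M-V/def2-TZVP. With the basis set changed, set against B3LYP-D3(BJ)/def2-SVP, B3LYP-D3(BJ)/def2-TZVP//B3LYP-D3(BJ)/def2-SVP raises the barrier, counted from the separated molecules, by 3.9 kcal/mol, both in electronic energy in the gas phase. With the functional changed, set against B3LYP-D3(BJ)/def2-SVP, PBE0-D3(BJ)/def2-SVP//B3LYP-D3(BJ)/def2-SVP moves the barrier, counted from the separated molecules, by 0.9 kcal/mol, which counts as about the same, both in electronic energy in the gas phase. Finally the medium: going from the gas phase to the SMD (solvation model based on density) continuum model of acetonitrile at B3LYP-D3(BJ)/def2-SVP, in electronic energy, moves the barrier, counted from the separated molecules, by 0.3 kcal/mol, which counts as about the same. For the second solvent, going from the gas phase to the SMD (solvation model based on density) continuum model of toluene at B3LYP-D3(BJ)/def2-SVP, in electronic energy, moves the barrier, counted from the separated molecules, by 0.3 kcal/mol, which counts as about the same.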